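The methoxy member: `COc1cccc[c:8]1[O:1][C:9](SC)=[S:5]>>COc1cccc[c:8]1[S:5][C:9](SC)=[O:1]`

The phenoxy member: `CS[C:9](=[S:5])[O:1][c:8]1ccccc1Oc1ccccc1>>CS[C:9]([S:5][c:8]1ccccc1Oc1ccccc1)=[O:1]`

One class holds both reactions shown: taken from left to right as drawn, either one is a 1,3 shift of an aryl group from oxygen to sulfur in O-aryl thiono compounds.

The single change between the two structures is one ring substituent: the methoxy member has a methyl group on an ether oxygen, and the phenoxy member has a second benzene ring on that oxygen. On the left-hand side of each reaction stands a benzene ring whose carbon C8 holds O1. O1 links that ring to C9, and C9 also holds S5 and a methylsulfanyl group. On the right-hand side stands an isomer of that molecule, with S5 on C8 and linking the ring to C9, and with O1 as the end atom on C9.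

For both reactions the bond changes read the same way. C8-S5 is a new bond on the right-hand side. C8-O1 is lost. O1-C9 rises to a double bond, and C9-S5 drops to a single bond.

The changed group stands on the ring carbon next to C8, and it is attached there through its ether oxygen. On the left-hand side, that puts it on the ring neighbour of the carbon holding O1. On the right-hand side, it is on the ring neighbour of the carbon holding S5. The group is therefore next to an atom whose bonds change, and on neither side is it on such an atom.

A reaction energy is, for both members, the difference between the reactant and the product, each at its lowest located minimum, left-hand side subtracted from right-hand side; the structures of reactants and products were optimised once, at B3LYP-D3(BJ)/def2-SVP, and their harmonic frequencies come from that level too; a difference of 1.0 kcal/mol or less is too close to call; above that, the lower reaction energy is the more negative or less positive one; the level B3LYP-D3(BJ)/def2-SVP and the gas phase are common to the four reaction energies; zero-point correction means adding, for each molecule, the energy that its harmonic vibrations keep at absolute zero.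

The methoxy member has a reaction energy of -14.3 kcal/mol in electronic energy, the phenoxy member one of -13.2 kcal/mol, so that the methoxy member lies 1.1 kcal/mol lower.

In the zero-point-corrected energy the methoxy member shows a reaction energy of -14.8 kcal/mol, the phenoxy member one of -13.8 kcal/mol: a difference of 1.0 kcal/mol, too close to call.

Subtracting the methoxy member's reaction energy from the phenoxy member's gives the energy of a formal exchange: the phenoxy member's reaction forwards, the methoxy member's backwards.

As the kind of energy changes, the methoxy member's reaction energy shifts by -0.5 kcal/mol, the phenoxy member's by -0.6 kcal/mol: the difference goes from +1.1 kcal/mol to +1.0 kcal/mol, a change of 0.1 kcal/mol.

In this class, where 160 pairs of 145 reactions are counted, by size, reaction energies shift by 0.6 kcal/mol in the median and differences change by 0.1 kcal/mol; eight in ten differences change by no more than 0.1 kcal/mol; ranking is possible in electronic energy for 60 pairs: in the zero-point-corrected energy the ranking comes out the same in 57, opposite in none, too close to call in 3; this pair is one of the pairs counted for the class.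

For one more pair from the class, no correction is applied: the difference in electronic energy is taken over in the zero-point-corrected energy, and eight times out of ten that misses by 0.1 kcal/mol or less; of the 60 ranked pairs the ranking survives in 57; single reaction energies are shifted at least twice as much, 0.6 kcal/mol against 0.1 kcal/mol in the median; agreement between the two settings is counted; the accuracy of the harmonic treatment is a separate matter.

For this pair the rule is off by 0.1 kcal/mol, a miss within the 0.1 kcal/mol that covers eight pairs in ten; the ranking that can be given in electronic energy, with the methoxy member lower, is too close to call in the zero-point-corrected energy.

How often such an estimate holds was counted on some computed cases of the class; for further cases it may hold less often.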